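Let us start with what stands on the board. On one side we have `Fc1ccc([N:7]=[N+:1]=[N-:4])cc1`: an azide chain of N7, N1 and N4, with N7 on a benzene ring that carries fluorine in the para position. On the other side we have `Br[C:2]#[CH:8]`, whose triple bond joins C2, which bears bromine, to C8, which bears hydrogen. The whole step as drawn is `Fc1ccc([N:7]=[N+:1]=[N-:4])cc1.Br[C:2]#[CH:8]>>Fc1ccc(-[n:7]2[n:1][n:4][c:2](Br)[cH:8]2)cc1`. Two bonds form, N7-C8 and N4-C2. The product holds a five-membered ring of three nitrogens and two carbons.

The step drawn here, read from left to right, is a 1,3-dipolar cycloaddition of an azide to an alkyne.

What should this cost us? The forecaster reasoned that the linear azide and the linear alkyne would both have to bend. The forecaster judged the para-fluoro group to be close to neutral. The forecaster reasoned that neither partner would be poor or rich enough in electrons to narrow the frontier orbital gap. Bromine was expected to polarise the triple bond and to ease the climb somewhat. The forecaster expected a strongly exothermic step, with a carbon-carbon pi bond and a nitrogen-nitrogen pi bond traded for two new sigma bonds and a new ring.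

We now fix our convention. The setting, unless another is named: electronic energy, ωB97M-V/def2-TZVP//B3LYP-D3(BJ)/def2-SVP, the gas phase, with a barrier measured from the separated molecules.

The calculation finds a 20.7 kcal/mol barrier in electronic energy above the separated molecules at ωB97M-V/def2-TZVP//B3LYP-D3(BJ)/def2-SVP in the gas phase. Now the height of that climb. The blind forecast of 26.0 kcal/mol for the barrier in electronic energy above the separated molecules at ωB97M-V/def2-TZVP//B3LYP-D3(BJ)/def2-SVP in the gas phase lies 5.3 kcal/mol over the calculated value.

Let us walk through the kinds of energy. Zero-point energy is the vibrational energy that a molecule keeps even in its lowest state. With that term in, we write a 21.1 kcal/mol barrier in electronic energy with zero-point energy above the separated molecules at ωB97M-V/def2-TZVP//B3LYP-D3(BJ)/def2-SVP in the gas phase. Enthalpy comes next, and we write a 20.7 kcal/mol barrier in enthalpy above the separated molecules at ωB97M-V/def2-TZVP//B3LYP-D3(BJ)/def2-SVP in the gas phase. Free energy brings us to a 31.6 kcal/mol barrier in free energy (harmonic, 1 atm) above the separated molecules at ωB97M-V/def2-TZVP//B3LYP-D3(BJ)/def2-SVP in the gas phase. The Grimme treatment of the low modes gives a 32.6 kcal/mol barrier in free energy (low modes after Grimme, 1 atm) above the separated molecules at ωB97M-V/def2-TZVP//B3LYP-D3(BJ)/def2-SVP in the gas phase. A change of standard state gives a 29.7 kcal/mol barrier in free energy (harmonic, 1 M) above the separated molecules at ωB97M-V/def2-TZVP//B3LYP-D3(BJ)/def2-SVP in the gas phase, and with both changes we have a 30.7 kcal/mol barrier in free energy (low modes after Grimme, 1 M) above the separated molecules at ωB97M-V/def2-TZVP//B3LYP-D3(BJ)/def2-SVP in the gas phase.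

Now the zero of our count. The two partners also form a complex at the reactant end of the path. That minimum is a second starting point, and it carries a 23.9 kcal/mol barrier in electronic energy above the complex of the two partners at ωB97M-V/def2-TZVP//B3LYP-D3(BJ)/def2-SVP in the gas phase. From the same minimum we also have a 28.4 kcal/mol barrier in free energy (harmonic, 1 atm) above the complex of the two partners at ωB97M-V/def2-TZVP//B3LYP-D3(BJ)/def2-SVP in the gas phase.

Where does the step lead? The path ends with a reaction energy of -72.4 kcal/mol in electronic energy between the minima at the two ends of the path at ωB97M-V/def2-TZVP//B3LYP-D3(BJ)/def2-SVP in the gas phase. The two sides show a reaction energy of -75.5 kcal/mol in electronic energy between the separate, relaxed molecules of the two sides at ωB97M-V/def2-TZVP//B3LYP-D3(BJ)/def2-SVP in the gas phase. The blind forecast of -58.0 kcal/mol for the reaction energy in electronic energy between the separate, relaxed molecules of the two sides at ωB97M-V/def2-TZVP//B3LYP-D3(BJ)/def2-SVP in the gas phase lies 17.5 kcal/mol over the calculated value.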